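`C[C@@H]1[C@H:9]([C:7]#[CH:8])[C@@H:1]1[CH3:2]`

The bonds that change here lie in a ring of six atoms at the saddle point: C8, H2, C2, C1, C9 and C7. The starting material `[CH:8]#[C:7][C@@H:9]1[C@H:1]([CH3:2])[C@@H]1C` is a cyclopropane that carries an ethynyl group on C9 and a methyl group, C2, on the neighbouring ring carbon C1. The labelled form `C[C@@H]1[C@H:9]([C:7]#[CH:8])[C@@H:1]1[CH3:2]` makes the connections plain. H2 is one of the hydrogens of the methyl carbon C2, and C8 is the terminal carbon of the alkyne.

In the single step that leads to `C[C@H]([CH:9]=[C:7]=[CH2:8])[CH:1]=[CH2:2]`, the hydrogen changes its carbon. C2-H2 breaks and C8-H2 forms. The cyclopropane opens, as C1-C9 breaks. The remaining bonds of the ring of reacting atoms take up the change. C1-C2 rises to a double bond and gives the vinyl group of the product. C9-C7 rises to a double bond, and C7-C8 drops to a double bond, so that C9, C7 and C8 become an allene. The second methyl group and the carbon that bears it take no part in the bond changes.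

The saddle point and the minima on both sides of it were optimised at B3LYP-D3(BJ)/def2-SVP in the gas phase. Every other level in this discussion is a single point on those geometries. Two things are open. How high is the barrier for this step? And by how much does that number move when the level changes while the structures stay as they are?

A convention is needed for the energies: barriers are counted from the minimum at the reactant end of the path; unless something else is named they are given in electronic energy, in the gas phase, at B3LYP-D3(BJ)/def2-SVP. For the climb, the geometry's own level gives a barrier of 36.6 kcal/mol in electronic energy above the minimum at the reactant end of the path at B3LYP-D3(BJ)/def2-SVP in the gas phase. The same functional with its dispersion term left off gives a barrier of 38.1 kcal/mol in electronic energy above the minimum at the reactant end of the path at B3LYP/def2-SVP//B3LYP-D3(BJ)/def2-SVP in the gas phase. The next functional, with the triple-zeta basis set, yields a barrier of 43.1 kcal/mol in electronic energy above the minimum at the reactant end of the path at M06-2X/def2-TZVP//B3LYP-D3(BJ)/def2-SVP in the gas phase. The last of the four levels gives a barrier of 42.2 kcal/mol in electronic energy above the minimum at the reactant end of the path at ωB97M-V/def2-TZVP//B3LYP-D3(BJ)/def2-SVP in the gas phase.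

The reaction energies are a separate matter. The calculation gives a reaction energy of -5.2 kcal/mol in electronic energy between the minima at the two ends of the path at B3LYP-D3(BJ)/def2-SVP in the gas phase. Next comes a reaction energy of -5.3 kcal/mol in electronic energy between the minima at the two ends of the path at B3LYP/def2-SVP//B3LYP-D3(BJ)/def2-SVP in the gas phase. The third level gives a reaction energy of -0.8 kcal/mol in electronic energy between the minima at the two ends of the path at M06-2X/def2-TZVP//B3LYP-D3(BJ)/def2-SVP in the gas phase. The fourth gives a reaction energy of -3.2 kcal/mol in electronic energy between the minima at the two ends of the path at ωB97M-V/def2-TZVP//B3LYP-D3(BJ)/def2-SVP in the gas phase.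

What remains is the distance of each barrier from that of the geometry's own level, in the same order of levels. According to the calculation, going from B3LYP-D3(BJ)/def2-SVP to B3LYP/def2-SVP//B3LYP-D3(BJ)/def2-SVP, in electronic energy in the gas phase, raises the barrier, counted from the minimum at the reactant end of the path, by 1.5 kcal/mol. For the second comparison, going from B3LYP-D3(BJ)/def2-SVP to M06-2X/def2-TZVP//B3LYP-D3(BJ)/def2-SVP, in electronic energy in the gas phase, raises the barrier, counted from the minimum at the reactant end of the path, by 6.5 kcal/mol. For the third, going from B3LYP-D3(BJ)/def2-SVP to ωB97M-V/def2-TZVP//B3LYP-D3(BJ)/def2-SVP, in electronic energy in the gas phase, raises the barrier, counted from the minimum at the reactant end of the path, by 5.6 kcal/mol.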